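Let us start with the ring on the board, `C[C:4]1=[N:6][C:8](=O)[CH:5]=[N:7]1`. It has five atoms. C4 carries the methyl group and sits between the two nitrogens, N6 and N7. C8 is the carbonyl carbon, with N6 on one side and the methine C5 on the other. C5 carries one hydrogen and is doubly bonded to N7.

Now the fork. In both paths C8-C5 breaks. In both, C8-N6 rises to a double bond, and C4-N6 drops to a single bond, which leaves an isocyanate group hanging on C4. The difference lies in what C5 does next. On path 2, written `C[C:4]1=[N:6][C:8](=O)[CH:5]=[N:7]1>>C[C:4](=[N+:7]=[CH-:5])[N:6]=[C:8]=O`, nothing new is joined to C5: C4-N7 rises to a double bond, and the chain of C4, N7 and C5 stays open, drawn with a formal positive charge on N7 and a formal negative charge on C5. On path 1, written `C[C:4]1=[N:6][C:8](=O)[CH:5]=N1>>C[C:4]1([N:6]=[C:8]=O)N=[CH:5]1`, C4-C5 forms, and we get a ring of three atoms in `C[C:4]1([N:6]=[C:8]=O)[CH:5]=N1`, with the methyl group and the isocyanate group both on C4.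

What would one say from the drawings alone? The forecaster reasoned that the bare opening would have to separate charge while giving up a bond with nothing new made in return. It thought that the isocyanate group and the methyl group would give too small a compensation. For the contraction, the forecaster argued that the new bond would pay for the cleavage. It pictured C4 as an internal partner that would take up the negative character growing on C5. The forecaster expected that path 1 would have the lower barrier, by a gap that should stay limited by the shared cleavage and the small ring.

Before any energy goes on the board, the convention: energies are given in electronic energy at ωB97M-V/def2-TZVP//B3LYP-D3(BJ)/def2-SVP in the gas phase, unless something else is named, and a barrier is counted from the minimum at the reactant end of the path. On the question of which barrier lies below the other, the blind forecast that path 1 would have the lower barrier does not hold: the barrier in electronic energy above the minimum at the reactant end of the path at ωB97M-V/def2-TZVP//B3LYP-D3(BJ)/def2-SVP in the gas phase on path 1, 69.8 kcal/mol, is higher than that on path 2, 51.5 kcal/mol. For the size of the gap, the blind forecast of 7.0 kcal/mol for the gap by which path 1 would lie below the other, both barriers taken in electronic energy above the minimum at the reactant end of the path at ωB97M-V/def2-TZVP//B3LYP-D3(BJ)/def2-SVP in the gas phase, came out 25.3 kcal/mol too large.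

We put the verdict of the calculation next to the two arrows: path 2 is favoured over path 1, of the paths computed, and the barrier in electronic energy above the minimum at the reactant end of the path at ωB97M-V/def2-TZVP//B3LYP-D3(BJ)/def2-SVP in the gas phase of path 2 lies 18.3 kcal/mol below that of path 1.

Now we walk to each saddle point and look at the geometry. The optimised structure on the opening route has a C8-C5 distance of 2.44 Å at the transition state of path 2. On the contraction route, where the reacting atoms form a ring of four atoms, C8-C5 at the transition state of path 1, 2.39 Å, is longer than C4-C5, 1.87 Å.

For how far the bonds have come we need one more convention: the bond orders are of Wiberg's kind, in the IAO basis and the charges are IAO charges, at B3LYP-D3(BJ)/def2-SVP. As for the sequence, at the transition state of path 1, C4-C5 is less advanced than C8-C5. On the position along the coordinate, the transition state is late in both paths.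

What about the far ends of the two arrows? In the calculation, the reaction energy in electronic energy between the minima at the two ends of the path at ωB97M-V/def2-TZVP//B3LYP-D3(BJ)/def2-SVP in the gas phase on path 2, 37.8 kcal/mol, is higher than that on path 1, 24.2 kcal/mol.

That leaves the charges on the two atoms of the cleaved bond, set side by side for the two saddle points. At the methine carbon, the charge on C5 at the transition state of path 2, -0.18 e, is more positive than that at the transition state of path 1, -0.21 e. At the carbonyl carbon, the charge on C8 at the transition state of path 1, 0.54 e, is more positive than that at the transition state of path 2, 0.48 e. Which charge on C8 goes with which barrier in this pair?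

In this pair the lower barrier in electronic energy above the minimum at the reactant end of the path at ωB97M-V/def2-TZVP//B3LYP-D3(BJ)/def2-SVP in the gas phase goes with the less positive charge on C8 at the transition state.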